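In the reaction `COC(=O)[c:1]1[n:5][n:4][cH:6][n:8][n:3]1.CN(C)C(=O)[C:11]#[CH:10]>>COC(=O)[C@@:1]12[N:5]=[N:4][C@@H:6]([N:8]=[N:3]1)[CH:10]=[C:11]2C(=O)N(C)C`, a methyl ester group sits on C1 of the azine and a hydrogen on C6, and the alkyne carries a dimethylamide group on C11 and a hydrogen on C10. As drawn, from left to right, this step is a Diels-Alder reaction of an azine with an alkyne.

The azine is a six-membered ring of two carbons and four nitrogens. Each of its carbons has two ring nitrogens as neighbours: N3 and N5 flank C1, and N4 and N8 flank C6. The two nitrogen pairs, N5-N4 and N3-N8, link these carbons along the two sides of the ring. In the alkyne, C11 and C10 share a triple bond, and C10 is the terminal carbon of the chain.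

The product is one bicyclic molecule built from both partners, with C1 and C6 as its bridgeheads. Two bonds form: C1-C11 joins the ester-bearing carbon to the amide-bearing carbon, and C6-C10 joins the two carbons that bear hydrogen. As drawn, no bond between atoms is lost. C11-C10, a triple bond in the alkyne, is a double bond in the product. C1-N3, C1-N5, N8-C6 and N4-C6 each drop to a single bond, while N3-N8 and N5-N4 each rise to a double bond. Three bridges of two atoms each now connect C1 and C6: N5 with N4, N3 with N8, and C11 with C10. C1 carries the ester group in the product, and its neighbour C11 carries the dimethylamide group.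

A reaction energy is the difference between the separate, relaxed molecules of the two sides; the energies are electronic, in the gas phase; the two levels differ in how the energy is computed, not in the structures: the geometries are those of B3LYP-D3(BJ)/def2-SVP. The reaction energy of this step is -45.0 kcal/mol at B3LYP-D3(BJ)/def2-SVP, -39.9 kcal/mol at B3LYP-D3(BJ)/def2-TZVP: a shift of +5.1 kcal/mol. Among the 182 steps counted for this class, the shift has its median at +5.2 kcal/mol; +4.1 kcal/mol to +6.1 kcal/mol holds eight of ten; this step, one of those counted, lies inside that span. With a further step of this class in hand, add 5.2 kcal/mol to the value at B3LYP-D3(BJ)/def2-SVP, and the result estimates that step's reaction energy at B3LYP-D3(BJ)/def2-TZVP, give or take 1.1 kcal/mol, that span's farthest reach from its median; that margin is on the change of level alone. This step by the rule: -45.0 kcal/mol plus 5.2 kcal/mol comes to -39.8 kcal/mol, against -39.9 kcal/mol at B3LYP-D3(BJ)/def2-TZVP, 0.1 kcal/mol away, inside the margin; the rule aside, 5.1 kcal/mol separates the value at B3LYP-D3(BJ)/def2-SVP from the value at B3LYP-D3(BJ)/def2-TZVP.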